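`FC(F)(F)[C:6]#[N+:8][N-:5]c1ccccc1.c1coc([C:3]#[N:9])n1`

Five reacting atoms, C6, N8, N5, C3 and N9, form the ring at the saddle point of the reaction `FC(F)(F)[C:6]#[N+:8][N-:5]c1ccccc1.c1coc([C:3]#[N:9])n1>>FC(F)(F)[c:6]1[n:8][n:5](-c2ccccc2)[c:3](-c2ncco2)[n:9]1`. As drawn, from left to right, this step is a 1,3-dipolar cycloaddition of a nitrile imine to a cyano group. The nitrile imine `FC(F)(F)[C:6]#[N+:8][N-:5]c1ccccc1` supplies C6, N8 and N5 as an open chain. C6 bears a trifluoromethyl group and is joined to N8 by a triple bond. N8 carries the formal positive charge and is singly bonded to N5, which carries the formal negative charge and bears a phenyl group. The cyano compound `[N:9]#[C:3]c1ncco1` supplies C3 and N9, the carbon and the nitrogen of its cyano group, joined by a triple bond. C3 is attached to a carbon of an oxazole ring, the carbon that lies between the ring oxygen and the ring nitrogen. N9 is terminal and bears no substituent. Two bonds form between the molecules. C6-N9 is a new bond from the carbon that carries the trifluoromethyl group to the cyano nitrogen. N5-C3 is a new bond from the nitrogen that carries the phenyl group to the cyano carbon. Each of C6-N8 and N9-C3, a triple bond in the reactants, is a ring bond in the product. New in the product is a five-membered triazole ring of two carbon and three nitrogen atoms, in which C6 bears the trifluoromethyl group, C3 the oxazole ring and N5 the phenyl group, while N8 and N9 carry no substituent and no formal charge. Harmonic frequencies, geometries and energies all come from B3LYP-D3(BJ)/def2-SVP; ideal gases, 1 atm each, 298.15 K; both barriers are heights above the separated molecules; throughout this class two molecules meet at the saddle point. The Gibbs free energy of activation is the electronic barrier plus the changes in zero-point energy and thermal enthalpy, plus the entropy term, which is minus the temperature times the change in entropy. For this step the calculation gives 3.3 kcal/mol in electronic energy and 15.7 kcal/mol in free energy: its correction is +12.4 kcal/mol. By itself the entropy term is +12.2 kcal/mol: two molecules that moved freely are one unit at the saddle point, and that motion is now vibration. 48 of this class's steps give a median correction of +13.2 kcal/mol; their middle four fifths span +12.2 kcal/mol to +14.4 kcal/mol; the step told here lies inside that range. Add 13.2 kcal/mol to a further step's electronic barrier to estimate its barrier in free energy; of the class's counted steps at least four in five lay within the margin, 1.2 kcal/mol. The rule's answer for this step is 16.5 kcal/mol, the calculated barrier 15.7 kcal/mol; they part by 0.8 kcal/mol: inside the margin.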